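A student asks: in `c1(cc(C)cc(c1-n1[c:4](cn2c1nc(C(F)(F)F)c2CN1CCC[C@@H]1c1ccccc1)[Cl:5])C)C.c1cc[n-:6]c1>>C1CCN(Cc2c(nc3n([c:4](cn23)-[n:6]2cccc2)-c2c(C)cc(cc2C)C)C(F)(F)F)[C@H]1c1ccccc1.[Cl-:5]`, how high is the barrier, and how long are the two changing bonds at the transition state?

On seeing the structures, the forecaster thought that C4 was a poor electrophilic site. It reasoned that the ring nitrogen next to C4 would donate its lone pair into the pi system. The forecaster argued that no carbon-nitrogen double bond stood in place to accept the incoming charge. It judged that the trifluoromethyl group and the imine-like nitrogen would help only at a distance. The mesityl ring was expected to offer no conjugative help. The forecaster thought pyrrolide too delocalized and weakly basic to be a strong nucleophile. It concluded that the poor site and the weak nucleophile should make for a raised barrier. The forecaster reasoned that a poorly activated substrate should give a fairly advanced transition state. It concluded that C4-Cl5 should be clearly stretched there and that C4-N6 should be quite short.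

Let us now look at what is drawn. In the substrate, C4 bears Cl5 and belongs to a five-membered ring. Its neighbours in that ring are a CH and the nitrogen that carries the mesityl group. The reacting atom of the anion is N6. Two bonds change: C4-N6 forms and C4-Cl5 breaks.

The step is an attack by an anionic nucleophile on an aromatic carbon that bears a halogen.

The neural network potential OrbMol v2 gave energies and geometries. Keep one convention in mind: gas-phase electronic energy is meant, measured from the complex of the two partners.

Taking the two sides of the equation, the computation shows a reaction energy of -29.8 kcal/mol, between the minima at either end, the products staying together as one complex. For the height you asked about, the computed step has a 24.7 kcal/mol barrier. The blind forecast of 27.0 kcal/mol for the barrier lay 2.3 kcal/mol too high. The barrier counts from a single arrangement and conformer of the partners, and a lower one may exist.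

Now to the bonds you asked about. Charges and Wiberg bond orders come from GFN2-xTB. The saddle point carries C4-N6 with a bond order of 0.35 at the transition state, beside C4-Cl5 with a bond order of 0.92.

For the new bond, the optimised structures show a C4-N6 distance of 1.39 Å at the path's product end and C4-N6 at 1.99 Å at the saddle point. The guess of 1.80 Å for C4-N6 turned out 0.19 Å too short.

For the carbon-chlorine bond, the computed geometries have C4-Cl5 at 1.70 Å in the path's first minimum and C4-Cl5 at 1.76 Å at the transition state. The forecast of 2.20 Å for C4-Cl5 proved 0.44 Å too long. The potential approximates ωB97M-V in def2-TZVPD. The energy of the saddle point was lowered by three tenths of a kcal/mol, to agree with DFT on related steps.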